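Bonds to make and break in `c1coc(C/[C:1](=[O+:2]/[O-:7])[CH2:6]c2ccco2)c1>>c1coc(C/[C:1]([O:2][OH:7])=[CH:6]\c2ccco2)c1`: H6-O7 forms and H6-C6 breaks. Reading the left side: C1 carries two methylene arms, each ending in a furan ring, and C6 is the carbon of one arm, with H6 on it. O2 is double-bonded to C1 and bears the formal plus charge. O7, the end oxygen, hangs on O2 and bears the formal minus charge. Reading the right side: the formal charges are gone, O7 carries the former H6, and O2 and O7 are still joined. C6 keeps its furan ring and now has one hydrogen. C6-C1 rises to a double bond. C1-O2 drops to a single bond. The other arm on C1 stays as drawn.

As drawn, from left to right, this step is a 1,4-shift of a hydrogen from the syn alkyl group of a carbonyl oxide to its end oxygen.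

The saddle point and the minima on both sides were optimised at B3LYP-D3(BJ)/def2-SVP, and every other level here is a single point on those geometries. Open questions for later me: how high is the barrier, how far does that number differ from one level to the next, and what does the dispersion term do to it? What happens to the reaction energy across the same levels?

Convention for these notes: energies are given in electronic energy at B3LYP-D3(BJ)/def2-SVP in the gas phase, unless something else is named, and a barrier is counted from the reactant at its lowest located minimum.

Shifts go down ahead of the barriers themselves. The dispersion term has its own entry: at B3LYP-D3(BJ)/def2-SVP, in electronic energy, the D3(BJ) dispersion term raises the barrier, counted from the reactant at its lowest located minimum, by 1.6 kcal/mol. Now a change of basis set: set against B3LYP-D3(BJ)/def2-SVP, B3LYP-D3(BJ)/def2-TZVP//B3LYP-D3(BJ)/def2-SVP raises the barrier, counted from the reactant at its lowest located minimum, by 1.9 kcal/mol, both in electronic energy in the gas phase. Next, a change of both functional and basis set: set against B3LYP-D3(BJ)/def2-SVP, M06-2X/6-311+G(d,p)//B3LYP-D3(BJ)/def2-SVP raises the barrier, counted from the reactant at its lowest located minimum, by 2.9 kcal/mol, both in electronic energy in the gas phase. Then the same functional with another basis set: set against B3LYP-D3(BJ)/def2-SVP, M06-2X/def2-TZVP//B3LYP-D3(BJ)/def2-SVP raises the barrier, counted from the reactant at its lowest located minimum, by 2.3 kcal/mol, both in electronic energy in the gas phase.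

Now the barriers, in the same order of levels, with the geometry's own level in front: on the geometries optimised at B3LYP-D3(BJ)/def2-SVP, the saddle point's and those of the minima on both sides, the barrier in electronic energy above the reactant at its lowest located minimum in the gas phase comes to 13.8 kcal/mol at B3LYP-D3(BJ)/def2-SVP, 12.2 kcal/mol at B3LYP/def2-SVP, 15.7 kcal/mol at B3LYP-D3(BJ)/def2-TZVP, 16.7 kcal/mol at M06-2X/6-311+G(d,p) and 16.1 kcal/mol at M06-2X/def2-TZVP.

And the two ends of the path, taken as relaxed molecules? The calculation assigns the step a -19.7 kcal/mol reaction energy in electronic energy between the separate, relaxed molecules of the two sides at B3LYP-D3(BJ)/def2-SVP in the gas phase. Next comes a -23.0 kcal/mol reaction energy in electronic energy between the separate, relaxed molecules of the two sides at B3LYP/def2-SVP//B3LYP-D3(BJ)/def2-SVP in the gas phase. Then stands a -18.6 kcal/mol reaction energy in electronic energy between the separate, relaxed molecules of the two sides at B3LYP-D3(BJ)/def2-TZVP//B3LYP-D3(BJ)/def2-SVP in the gas phase. After that the step has a -21.1 kcal/mol reaction energy in electronic energy between the separate, relaxed molecules of the two sides at M06-2X/6-311+G(d,p)//B3LYP-D3(BJ)/def2-SVP in the gas phase. The closing entry is a -21.3 kcal/mol reaction energy in electronic energy between the separate, relaxed molecules of the two sides at M06-2X/def2-TZVP//B3LYP-D3(BJ)/def2-SVP in the gas phase.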